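`Fc1ccc([C:6]2=[C:1](Cl)[C:10](=[O:5])[C:7](=[O:8])[O:3]2)cc1>>[O+:8]#[C-:7].Fc1ccc([C:6](=[O:3])[C:1](Cl)=[C:10]=[O:5])cc1`

`Cl[C:1]1=[C:6](Br)[O:3][C:7](=[O:8])[C:10]1=[O:5]>>[O+:8]#[C-:7].Cl[C:1]([C:6](Br)=[O:3])=[C:10]=[O:5]`

The two reactions drawn here belong to one class: read from left to right, each is a loss of carbon monoxide from a furan-2,3-dione to an alpha-oxoketene.

The single change between the two structures sits on C6: the 4-fluorophenyl member carries a 4-fluorophenyl ring there, the bromo member a bromine atom. Everything else in the two drawings is shared. Each reactant is a five-membered ring made of C6, C1, C10, C7 and O3. C1-C6 is the ring double bond, and C1 bears a chlorine atom. C10 is a ketone carbon carrying O5. C7 is the lactone carbonyl carbon carrying O8, and it sits between C10 and the ring oxygen O3.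

Two bonds break, O3-C7 and C7-C10, and no bond forms. This cuts C7 out of the ring with O8 still attached, and that pair leaves as carbon monoxide. What remains is an open chain: O3-C6 rises to a double bond, C1-C6 drops to a single bond, and C10-C1 rises to a double bond; in the departing carbon monoxide, C7-O8 rises to a triple bond.

The varied group is on neither broken bond. Its carbon, C6, is next to O3, which loses its bond to C7, and C6 is itself an end of O3-C6 and C1-C6. The other product is the alpha-oxoketene: a ketone at C6 in the 4-fluorophenyl member, an acyl bromide at C6 in the bromo member, each joined through C1 to the ketene carbon C10.

Each structure is the one optimised in the gas phase, with the solvent model added by a single-point calculation; two barriers that lie 1.0 kcal/mol or less apart count as too close to call; the barriers are given in electronic energy, all of them at B3LYP-D3(BJ)/def2-SVP; for either member a barrier is the height above the reactant at its lowest located minimum.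

The barriers in the gas phase are 35.4 kcal/mol for the 4-fluorophenyl member and 21.7 kcal/mol for the bromo member, a gap of 13.7 kcal/mol with the bromo member as the lower.

The 4-fluorophenyl member's barrier stands at 37.0 kcal/mol and the bromo member's at 22.6 kcal/mol in a conductor-like polarizable continuum model of toluene; the gap is 14.4 kcal/mol, and the lower barrier is the bromo member's.

The barriers move by +1.6 kcal/mol for the 4-fluorophenyl member and by +0.9 kcal/mol for the bromo member between the gas phase and the conductor-like model of toluene: the gap (the bromo member's barrier less the 4-fluorophenyl member's) goes from -13.7 kcal/mol to -14.4 kcal/mol and so moves by 0.7 kcal/mol.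

Among 345 counted pairs that 238 reactions of the class form, a single barrier moves by a median of 1.6 kcal/mol, the gap of a pair by a median of 0.2 kcal/mol, signs left aside; eight of ten gaps stay within 0.5 kcal/mol; where the gap is called in the gas phase, in 196 pairs, the order holds in the conductor-like model of toluene in 185, turns in none and is too close to call in 11; this pair is among those counted.

With a further pair of the class in view, the gap in the gas phase carries over to the conductor-like model of toluene as it is, within 0.5 kcal/mol in eight cases of ten; the barriers themselves move at least twice as far: 1.6 kcal/mol in the median against 0.2 kcal/mol; how true the continuum model is lies outside these numbers.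

This pair's gap moves by 0.7 kcal/mol, beyond the allowance of 0.5 kcal/mol; the bromo member has the lower barrier in the gas phase and in the conductor-like model of toluene alike: the order holds.

How often such an estimate holds was counted on some computed cases of the class; for further cases it may hold less often.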